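Reaction as drawn: `c1c(ccc(c1)N1CCN(CC1)Cc1c(F)[c:5]c(c(c1F)CN1CCN(c2ccc(Cl)cc2)CC1)OC[CH:9]=[CH2:4])Cl>>c1(CN2CCN(CC2)c2ccc(Cl)cc2)c(F)[c:5]2[CH2:4][CH:9]COc2c(c1F)CN1CCN(c2ccc(cc2)Cl)CC1`. C5 is the aryl carbon drawn as a radical, with no hydrogen on it. On one side of it sits a ring carbon carrying fluorine, on the other the ring carbon carrying the oxygen of the allyl ether. The rest of the arene holds a second fluorine and two methylene arms, each running to a piperazine with a chlorophenyl group on nitrogen. C9 is the inner alkene carbon, and C4 is the terminal methylene. The tether from C5 to C9 runs through the neighbouring ring carbon, the oxygen and the oxygen-bound methylene. The drawing shows a six-membered ring closure by an aryl radical onto an allyl group. One bond forms, C4-C5. C4-C9 turns into a single bond, and in the product the unpaired electron is drawn on C9. Nothing breaks as drawn.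

Open questions: how close are C4 and C5 at the saddle, and how long is the alkene bond there? The calculation yields C4-C5 measuring 2.34 Å in the transition structure, against C4-C5 at 1.51 Å in the path's last minimum. The alkene bond comes out as C4-C9 at 1.32 Å at the reactant end of the path, C4-C9 at 1.34 Å at the saddle point and C4-C9 at 1.48 Å at the product end of the path.

Now the energies. For these, energies are gas-phase electronic energy, measured from the starting minimum. The source of structures and energies is a neural network potential named OrbMol v2. How high is the barrier to closing this ring? The computed step has a barrier of 4.7 kcal/mol. And where does the step land? The closure comes with a -43.5 kcal/mol reaction energy, between the path's two minima. One starting conformer underlies the barrier. The potential imitates ωB97M-V in def2-TZVPD.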